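`C[C:6](C)=[S+:9][O-:4].Fc1c(F)c(F)c([C:2]#[CH:8])c(F)c1F`

Two methyl groups sit on C6, a pentafluorophenyl group sits on C2, and C8 carries a single hydrogen: `C[C:6](C)=[S+:9][O-:4].Fc1c(F)c(F)c([C:2]#[CH:8])c(F)c1F>>C[C:6]1(C)[S:9][O:4][C:2](c2c(F)c(F)c(F)c(F)c2F)=[CH:8]1`.

The step drawn here, read from left to right, is a 1,3-dipolar cycloaddition of a sulfine (a thiocarbonyl oxide) to an alkyne.

What are the two molecules on the left? The sulfine is a chain of three atoms, C6, S9 and O4, with a double bond from C6 to S9. Its drawing places a formal positive charge on S9 and a formal negative charge on O4. The alkyne has a carbon-carbon triple bond between C2 and C8, and C8 is its terminal carbon. In its aryl group, fluorine occupies each of the five ring positions other than the one bonded to C2.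

What stands on the right? There is one neutral molecule, with no formal charge on any atom. It contains a five-membered ring of one sulfur, one oxygen and three carbons, running C6, C8, C2, O4, S9 and back to C6.

Which bonds are new? Two bonds form. C6-C8 joins the carbon with the two methyl groups to the carbon with the hydrogen. O4-C2 joins the oxygen to the carbon with the aryl group.

Which bonds are gone? Every connection drawn on the left is still present on the right, but two multiple bonds change. C6-S9 drops to a single bond. C8-C2, triple in the alkyne, is the double bond of the ring in the product. C6 is now a saturated ring carbon.

Everything here is at B3LYP-D3(BJ)/def2-SVP in the gas phase, the geometries and harmonic frequencies too; a reaction energy here is the product side's energy less the reactant side's, taken between the separate, relaxed molecules of the two sides; the class is one in which two molecules become one; free energies are for ideal gases at 298.15 K, each species at 1 atm. This step has an electronic reaction energy of -57.9 kcal/mol; in free energy it stands at -40.8 kcal/mol: a correction of +17.1 kcal/mol. The entropy term alone comes to +14.0 kcal/mol: the product is one molecule where two moved and turned freely, and that motion is now vibration; beside the entropy term stands +3.1 kcal/mol of zero-point energy and thermal enthalpy. For the 22,021 computed steps of whatever class in which two molecules become one, the largest with 28 non-hydrogen atoms, the median of the corrections is +18.1 kcal/mol and four in five fall between +16.1 kcal/mol and +19.7 kcal/mol; for a step whose class is not counted, that gives: electronic reaction energy plus 18.1 kcal/mol, margin 2.0 kcal/mol. That margin comes from the classes counted, most of them cycloadditions, and does not hold for every class: many steps that join two molecules add only about 15 kcal/mol. In this class by itself 679 steps are counted: a median correction of +17.8 kcal/mol, with four in five from +16.3 kcal/mol to +19.2 kcal/mol; this step lies inside that range. The reaction energy in free energy of a further step of this class is estimated by its electronic reaction energy plus 17.8 kcal/mol, the margin being 1.5 kcal/mol (how far that range reaches from its median); neither margin says how accurate a reaction energy is at this level: each measures the spread of the correction. On this step the coarser rule gives -39.8 kcal/mol against -40.8 kcal/mol computed: 1.0 kcal/mol apart, inside the coarser rule's margin of 2.0 kcal/mol. By the class's rule the estimate is -57.9 kcal/mol plus 17.8 kcal/mol, or -40.1 kcal/mol: a gap of 0.7 kcal/mol to the computed -40.8 kcal/mol, inside that rule's margin of 1.5 kcal/mol; on this step the class's rule is the closer of the two. Oxidised sulfur needs a larger basis than def2-SVP. This step's electronic reaction energy is better taken from ωB97M-V/def2-TZVP, which on the same geometries gives -47.2 kcal/mol.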